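In the reaction `[H]/N=[C:8](\[C-:7]=[O+:6]\[H])[CH2:9]C=C>>C=C[CH2:9][C:7]([OH:6])=[C:8]=N`, the reacting atoms lie along an open chain. C8 is an imine carbon: it is double-bonded to a nitrogen that bears one hydrogen, and its two carbon neighbours are C7 and the methylene carbon C9. C9 in turn carries a vinyl group. C7 bears no hydrogen; it is drawn with a formal negative charge and a double bond to O6, and O6 carries a formal positive charge and one hydrogen. A class here gathers steps in which the same bonds change; in this step a carbon-carbon bond forms, a carbon-carbon bond breaks, a carbon-carbon single bond becomes a double bond and a carbon-oxygen double bond becomes a single bond; its fellow members are steps that start from one molecule, from a public data set, recomputed here. Of a structure only the changing bonds, and which of them have an atom in common, decide on membership; 10 non-hydrogen atoms is the largest member's size. The reactant is a single molecule, and C7 and C9 share no bond in it, although both are attached to C8. The step shifts C9, with its vinyl group, between these two neighbours: C9-C8 breaks and C9-C7 forms. In the same step, C7-O6 drops to a single bond and C7-C8 rises to a double bond. At the saddle point C7, C8 and C9 form a ring of three atoms, with O6 outside it. The product `C=C[CH2:9][C:7]([OH:6])=[C:8]=N` has no formal charges: C7 now bears the allyl group, a hydroxyl group and a double bond to C8, and C8 has double bonds to C7 and to nitrogen and no other substituent. Electronic energies in the gas phase, barriers from the minimum at the reactant end of the path; both levels on geometries from B3LYP-D3(BJ)/def2-SVP. This step's barrier is 23.2 kcal/mol at B3LYP/def2-SVP and 23.0 kcal/mol at B3LYP-D3(BJ)/def2-SVP: it moves by -0.2 kcal/mol. Eight of ten of the 62 steps of its class computed alike show a move between -0.1 kcal/mol and +0.5 kcal/mol, with a median of +0.1 kcal/mol: this step lies under the lower end of that span. In the median the class hardly moves, by +0.1 kcal/mol: what matters is the allowance; for a next step of this class computed alike, add the class's median to its barrier at B3LYP/def2-SVP and allow 0.4 kcal/mol either way for the barrier at B3LYP-D3(BJ)/def2-SVP: it held in eight of ten or more of these steps. If nothing is added, this step's barrier at B3LYP/def2-SVP is 0.2 kcal/mol off the one at B3LYP-D3(BJ)/def2-SVP; the class's median added gives a sum of 23.3 kcal/mol, 0.3 kcal/mol away: within the allowance; on this step the median added makes the miss larger, not smaller; the allowance is the longer of the span's two sides from the median, so a step beyond the end nearer the median can still lie within the allowance. This step is one of the 62 steps counted.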